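`F[C:5]([CH:2]=[CH2:3])=[CH2:6].N#CCOC(=O)[CH:4]=[CH2:9]`

Bonds to keep straight: C3-C9 forms and C6-C4 forms. Those are the only two new bonds, and no bond breaks outright. Alongside them, C3-C2 drops to a single bond, C5-C6 drops to a single bond and C9-C4 drops to a single bond, while C2-C5 rises to a double bond.

The partners are the fluorinated diene `F[C:5]([CH:2]=[CH2:3])=[CH2:6]` and the acrylate ester `N#CCOC(=O)[CH:4]=[CH2:9]`. In the diene, C5 carries the fluorine and is joined to C2; C3 and C6 are the two methylene ends. In the acrylate, C4 carries the ester group, whose alkoxy part ends in a cyano group, and C9 is the methylene end. The ester-bearing C4 gets attached to C6, the methylene next to the fluorinated carbon, and C9 gets attached to C3. The product `N#CCOC(=O)[C@H:4]1[CH2:9][CH2:3][CH:2]=[C:5](F)[CH2:6]1` is a cyclohexene with the fluorine on the ring double bond and C4 as a stereocentre. Whole step, for reference: `F[C:5]([CH:2]=[CH2:3])=[CH2:6].N#CCOC(=O)[CH:4]=[CH2:9]>>N#CCOC(=O)[C@@H:4]1[CH2:6][C:5](F)=[CH:2][CH2:3][CH2:9]1`.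

At the saddle point the reacting atoms form a ring of six atoms; the diene is s-cis and the approach is endo. Saddle point and minima on both sides were all optimised at B3LYP-D3(BJ)/def2-SVP. Every other level below is a single point on those structures.

Questions for these notes. How high is the barrier at the level of the geometries? What does each of the other levels make of it? How much energy does ring closure release at each level? By how much does each level shift the barrier against the starting value?

Convention before any energy: barriers are counted from the separated molecules; unless something else is named they are given in electronic energy, in the gas phase, at B3LYP-D3(BJ)/def2-SVP.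

Barriers to start with, all levels in one go: with the saddle point and the minima on both sides kept as optimised at B3LYP-D3(BJ)/def2-SVP, the barrier in electronic energy above the separated molecules in the gas phase comes to 9.7 kcal/mol at B3LYP-D3(BJ)/def2-SVP, 19.4 kcal/mol at B3LYP/6-31G(d), 14.2 kcal/mol at B3LYP-D3(BJ)/def2-TZVP and 16.4 kcal/mol at M06-2X/def2-TZVP.

Now the reaction energies, same order of levels. At the level of the geometries I have a reaction energy in electronic energy between the separate, relaxed molecules of the two sides at B3LYP-D3(BJ)/def2-SVP in the gas phase that comes to -46.6 kcal/mol. The next level in line has a reaction energy in electronic energy between the separate, relaxed molecules of the two sides at B3LYP/6-31G(d)//B3LYP-D3(BJ)/def2-SVP in the gas phase that comes to -39.4 kcal/mol. Then comes a reaction energy in electronic energy between the separate, relaxed molecules of the two sides at B3LYP-D3(BJ)/def2-TZVP//B3LYP-D3(BJ)/def2-SVP in the gas phase that comes to -39.3 kcal/mol. The remaining entry is a reaction energy in electronic energy between the separate, relaxed molecules of the two sides at M06-2X/def2-TZVP//B3LYP-D3(BJ)/def2-SVP in the gas phase that comes to -45.7 kcal/mol.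

Then the shifts of the barrier against the level of the geometries, again in that order. To begin, in electronic energy in the gas phase, the change from B3LYP-D3(BJ)/def2-SVP to B3LYP/6-31G(d)//B3LYP-D3(BJ)/def2-SVP raises the barrier, counted from the separated molecules, by 9.7 kcal/mol. Next, in electronic energy in the gas phase, the change from B3LYP-D3(BJ)/def2-SVP to B3LYP-D3(BJ)/def2-TZVP//B3LYP-D3(BJ)/def2-SVP raises the barrier, counted from the separated molecules, by 4.5 kcal/mol. To finish, in electronic energy in the gas phase, the change from B3LYP-D3(BJ)/def2-SVP to M06-2X/def2-TZVP//B3LYP-D3(BJ)/def2-SVP raises the barrier, counted from the separated molecules, by 6.6 kcal/mol.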